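Student: Given `CC(C)C[C:4](=[O:5])[CH2:7][B:9]1OCCCO1>>CC(C)C[C:4]([O:5][B:9]1OCCCO1)=[CH2:7]`, which bonds have to be made and broken here, and how far apart do two calculations of this one step lie?

Tutor: B9-O5 has to form and B9-C7 has to break. As drawn, from left to right, this step is a 1,3-shift of boron from carbon to oxygen in an alpha-boryl ketone. The molecule on the left is a ketone: C4 carries O5 by a double bond, and its two other neighbours are C7 and the methylene carbon of an isobutyl group. C7 is a methylene carbon with two hydrogens, and it stands between C4 and B9. B9 is part of a six-membered ring made of boron, two oxygens and three methylene carbons, and C7 is its third neighbour. On this side, O5 has C4 as its one neighbour. The molecule on the right is a borate ester of an enol. O5 now stands between C4 and B9, and boron has three oxygen neighbours: O5 and the two oxygens of the ring. C7 is now a terminal methylene group bonded to C4 alone. C4-O5 drops to a single bond, and C7-C4 rises to a double bond.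

One set of geometries, optimised at B3LYP-D3(BJ)/def2-SVP, serves both levels; each reaction energy is taken between the reactant and the product, each at its lowest located minimum; the energies are electronic, in the gas phase. This step's reaction energy is -12.7 kcal/mol at M06-2X/def2-TZVP and -9.3 kcal/mol at ωB97M-V/def2-TZVP: a shift of +3.4 kcal/mol. Over 88 counted steps of this class, the shift has a median of +3.2 kcal/mol, eight of ten from +2.5 kcal/mol to +3.7 kcal/mol; this step, one of those counted, lies inside that span. Given a further step of the class, its reaction energy at M06-2X/def2-TZVP plus 3.2 kcal/mol stands for the one at ωB97M-V/def2-TZVP, give or take 0.7 kcal/mol, as far as that span reaches from the median; the margin is on the shift between the two levels alone, not on how accurate either level is. Applied to this step, the rule turns -12.7 kcal/mol into -9.5 kcal/mol (plus 3.2 kcal/mol); at ωB97M-V/def2-TZVP the calculation gives -9.3 kcal/mol, 0.2 kcal/mol away, inside the margin; taken over unchanged, the value at M06-2X/def2-TZVP would lie 3.4 kcal/mol from the one at ωB97M-V/def2-TZVP.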